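`C[N+:2](=[CH2:1])[CH-:5]/[CH:6]=[C:9](/c1cccc(F)c1)[CH3:7]`

Notes to self on this one. Bonds to make and break: H7-C1 forms and H7-C7 breaks. The reaction as drawn is `C[N+:2](=[CH2:1])[CH-:5]/[CH:6]=[C:9](/c1cccc(F)c1)[CH3:7]>>C[N:2]([CH3:1])/[CH:5]=[CH:6]\[C:9](c1cccc(F)c1)=[CH2:7]`. The step drawn here, read from left to right, is a [1,6] shift of hydrogen from a methyl group, cis to the dipole on the far carbon of the vinyl group, to the methylene end of a vinyl azomethine ylide, giving an N-methyl-1-aminodiene.

Left side, atom by atom. N2 carries the formal positive charge and holds a methyl group, with a double bond to C1. C5 carries the formal negative charge and is joined to N2 by a single bond. C5 is bonded to C6, and C6 and C9 share a double bond. C9 holds the benzene ring with its meta fluorine, and also the methyl carbon C7, which bears H7. The chain between the two carbons that trade H7 runs C7, C9, C6, C5, N2, C1.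

Right side now. Both formal charges are gone. C1 has become a second methyl group on N2, and C7 is a terminal methylene on C9. Drawn that way, N2-C1 drops to a single bond, C9-C6 drops to a single bond, C7-C9 rises to a double bond and C6-C5 rises to a double bond. The ring, the fluorine and the methyl group on N2 are drawn alike on both sides, and H7 is the one atom that changes its partner.

Conventions for everything below. What follows is electronic energy at B3LYP-D3(BJ)/def2-SVP in the gas phase, with each barrier counted from the minimum at the reactant end of the path, wherever nothing else is named. Also, charges are IAO charges and bond orders are Wiberg bond orders in the IAO basis.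

H7 is the atom to watch, through its bonds to C7 and C1. 2% into the stretch of the path in which the bonds change, the electronic energy at B3LYP-D3(BJ)/def2-SVP in the gas phase stands at 0.9 kcal/mol above the minimum at the reactant end of the path; H7-C1 is 1.90 Å long (bond order 0.11), H7-C7 is 1.13 Å long (0.83).

Where does the transition state lie? The transition state lies at 40% of the stretch of the path in which the bonds change. How high is it? The climb comes out as a barrier of 3.2 kcal/mol at B3LYP-D3(BJ)/def2-SVP in the gas phase, in electronic energy, above the minimum at the reactant end of the path. Next to that goes a barrier of 5.2 kcal/mol at ωB97M-V/def2-TZVP//B3LYP-D3(BJ)/def2-SVP in the gas phase, in electronic energy, above the minimum at the reactant end of the path. How far have the two bonds come there in bond order? The two forming and breaking bonds have made 34% of their change in bond order at the transition state, on average: by that measure (under 40% early, over 60% late) it is early; where it lies on the way, in per cent of the stretch, is another measure. The path has a single stage.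

Now H7 again, with C1 and C7 in view. 95% into the stretch of the path in which the bonds change, the electronic energy at B3LYP-D3(BJ)/def2-SVP in the gas phase stands at 14.9 kcal/mol below the minimum at the reactant end of the path; H7-C1 is 1.11 Å long (bond order 0.88), H7-C7 is 1.94 Å long (0.06). From the point at 95% of that stretch the energy has 5.4 kcal/mol yet to fall to the minimum at the product end of the path. The step carries a reaction energy of -20.3 kcal/mol at B3LYP-D3(BJ)/def2-SVP in the gas phase, in electronic energy, between the minima at the two ends of the path.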